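I start with the drawing: `Fc1cccc([NH2+:7][BH3-:6])c1.COC[N:9]=[CH2:4]>>Fc1cccc([NH:7][BH2:6])c1.COC[NH:9][CH3:4]`. N7 carries a phenyl ring with fluorine meta to it, plus B6, H7 and one further hydrogen. B6 carries H6 and two further hydrogens. N7 bears the formal plus charge and B6 the formal minus. On the other partner, N9 has a methoxymethyl group and a double bond to C4, a methylene end.

As drawn, from left to right, this step is a transfer of two hydrogens from an amine borane to an imine.

I commit to the bookkeeping. H7-N7 breaks and H7-N9 forms. B6-H6 breaks and H6-C4 forms. C4-N9 drops to a single bond.

The forecaster reasoned that H6 would travel to C4 as a hydride. It reasoned that H7 would travel to N9 as a proton. The forecaster assumed one concerted cyclic transfer with both ends matched in polarity. It reasoned that the fluorinated ring on N7 would make H7 easier to move. The barrier should therefore stay below that of any path with charge separation. The forecaster expected the net reaction to be exothermic. It reasoned that turning the imine into an amine should release much energy and that giving up the two hydrogens should cost comparatively little.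

Now I need an energy. The setting, unless another is named: electronic energy, ωB97M-V/def2-TZVP//B3LYP-D3(BJ)/def2-SVP, the gas phase, with a barrier measured from the separated molecules.

I begin with the bare saddle point, where the calculation has a barrier of 9.0 kcal/mol in electronic energy above the separated molecules at ωB97M-V/def2-TZVP//B3LYP-D3(BJ)/def2-SVP in the gas phase.

The blind forecast of 22.0 kcal/mol for the barrier in electronic energy above the separated molecules at ωB97M-V/def2-TZVP//B3LYP-D3(BJ)/def2-SVP in the gas phase lies 13.0 kcal/mol over the calculated value.

I go through the kinds of energy in turn. Zero-point energy brings a barrier of 7.4 kcal/mol in electronic energy with zero-point energy above the separated molecules at ωB97M-V/def2-TZVP//B3LYP-D3(BJ)/def2-SVP in the gas phase. Enthalpy brings a barrier of 6.8 kcal/mol in enthalpy above the separated molecules at ωB97M-V/def2-TZVP//B3LYP-D3(BJ)/def2-SVP in the gas phase. Free energy comes out as a barrier of 19.5 kcal/mol in free energy (harmonic, 1 atm) above the separated molecules at ωB97M-V/def2-TZVP//B3LYP-D3(BJ)/def2-SVP in the gas phase.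

Now the soft vibrations. Grimme's treatment gives each vibration an entropy between that of a harmonic oscillator and that of a free rotor, the softer the vibration the closer to the rotor, while zero-point energy and enthalpy stay harmonic. With that treatment I get a barrier of 20.8 kcal/mol in free energy (low modes after Grimme, 1 atm) above the separated molecules at ωB97M-V/def2-TZVP//B3LYP-D3(BJ)/def2-SVP in the gas phase.

I change the standard state next. The harmonic case gives a barrier of 17.6 kcal/mol in free energy (harmonic, 1 M) above the separated molecules at ωB97M-V/def2-TZVP//B3LYP-D3(BJ)/def2-SVP in the gas phase. Grimme's case gives a barrier of 18.9 kcal/mol in free energy (low modes after Grimme, 1 M) above the separated molecules at ωB97M-V/def2-TZVP//B3LYP-D3(BJ)/def2-SVP in the gas phase.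

Now I move the zero to the complex of the two partners. From there I read a barrier of 19.4 kcal/mol in electronic energy above the complex of the two partners at ωB97M-V/def2-TZVP//B3LYP-D3(BJ)/def2-SVP in the gas phase. Free energy on that zero comes to a barrier of 18.9 kcal/mol in free energy (harmonic, 1 M) above the complex of the two partners at ωB97M-V/def2-TZVP//B3LYP-D3(BJ)/def2-SVP in the gas phase.

One more look at the gap between the two zeros. Counted from the complex of the two partners the barrier in electronic energy at B3LYP-D3(BJ)/def2-SVP in the gas phase is 14.2 kcal/mol higher than counted from the separated molecules. The depth of the complex is no sharp number here: in a double-zeta basis close partners borrow each other's basis functions, and that lowers both the complex and the transition state by a few kcal/mol against the separated molecules.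

Where does the step lead?

The step has a reaction energy that comes to -35.9 kcal/mol in electronic energy between the separate, relaxed molecules of the two sides at ωB97M-V/def2-TZVP//B3LYP-D3(BJ)/def2-SVP in the gas phase.

The blind forecast of -23.0 kcal/mol for the reaction energy in electronic energy between the separate, relaxed molecules of the two sides at ωB97M-V/def2-TZVP//B3LYP-D3(BJ)/def2-SVP in the gas phase lies 12.9 kcal/mol over the calculated value.

The path has a reaction energy that comes to -32.4 kcal/mol in electronic energy between the minima at the two ends of the path at ωB97M-V/def2-TZVP//B3LYP-D3(BJ)/def2-SVP in the gas phase.

I also note a reaction energy that comes to -34.1 kcal/mol in electronic energy between the minima at the two ends of the path at B3LYP-D3(BJ)/def2-SVP in the gas phase.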